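Which groups sit on and next to the reacting atoms in `CCC[C:6]#[N+:7][CH-:3]/[C:4](C)=[N:1]/C>>CCC[c:6]1[n:7][cH:3][c:4](C)[n:1]1C`?

As drawn, from left to right, this step is a ring closure of a C-imidoyl nitrile ylide to an imidazole.

C6, one end of the new bond, carries a propyl group, and N1, the other end, carries a methyl group. C4, next to N1, bears a second methyl group, and C3 bears one hydrogen.

What is the molecule on the left? It is an open chain that runs C6, N7, C3, C4, N1. C6 is triple-bonded to N7, which carries the formal positive charge. N7 is singly bonded to C3, which carries the formal negative charge. C3 is singly bonded to C4, and C4 is double-bonded to N1.

What is the molecule on the right? It is a neutral imidazole with a five-membered ring and no formal charges. Its ring atoms stand in the order of the chain on the left, with the two chain ends now bonded to each other.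

Which bonds are new, and which are gone? C6-N1 forms and closes the ring. No bond is gone. C3-C4 gains double-bond character. C6-N7, triple on the left, and C4-N1, double on the left, are both ring bonds on the right.

All energies are electronic energies in the gas phase; the geometries come from B3LYP-D3(BJ)/def2-SVP and stay the same at both levels; each reaction energy is taken between the reactant and the product, each at its lowest located minimum. This step's reaction energy is -57.5 kcal/mol at B3LYP/def2-SVP and -59.1 kcal/mol at B3LYP-D3(BJ)/def2-SVP; that is a shift of -1.6 kcal/mol. For this class (43 counted steps), the median shift is -2.1 kcal/mol and eight of ten fall between -2.8 kcal/mol and -0.8 kcal/mol; this step, one of those counted, lies inside that span. Given a further step of the class, its reaction energy at B3LYP/def2-SVP less 2.1 kcal/mol stands for the one at B3LYP-D3(BJ)/def2-SVP, usually to within 1.3 kcal/mol, as far as that span reaches from the median; the margin is on the shift between the two levels alone, not on how accurate either level is. Applied to this step, the rule turns -57.5 kcal/mol into -59.6 kcal/mol (less 2.1 kcal/mol); at B3LYP-D3(BJ)/def2-SVP the calculation gives -59.1 kcal/mol, a gap of 0.5 kcal/mol, inside the margin.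

How often such an estimate holds was counted on some computed cases of the class; for further cases it may hold less often.

For steps of this kind the more reliable ωB97M-V/def2-TZVP puts the reaction energy about 7 kcal/mol lower than B3LYP-D3(BJ)/def2-SVP does, which would make it about -66 kcal/mol for this step.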